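`C[C:6]1=[CH:8][C@H:10]2[C:9](=O)[O:11][C@@H:5]1[C:1](c1ccco1)=[CH:2]2`

The opening thought on seeing the structures concerns the lactone bridge of C9 and O11: `C[C:6]1=[CH:8][C@H:10]2[C:9](=O)[O:11][C@@H:5]1[C:1](c1ccco1)=[CH:2]2>>C[c:6]1[cH:8][cH:10][cH:2][c:1](-c2ccco2)[cH:5]1.O=[C:9]=[O:11]`. As drawn, from left to right, this step is a retro-Diels-Alder loss of carbon dioxide from the bicyclic adduct of a 2-pyrone and an alkyne. Two bonds break, C10-C9 and C5-O11. The reactant holds a six-membered carbocycle. Its atoms run C5, C6, C8, C10, C2 and C1, with double bonds at C6-C8 and C1-C2. A methyl group stands on C6, and a furan ring stands on C1. C5 carries O11 and C10 carries C9, so the bridge links two atoms of the ring.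

The forecaster reasoned that the bridge would leave as carbon dioxide in one transition state. The forecaster argued that the carbocycle would become an aromatic ring in the same event. The gain of that ring and the release of a very stable small molecule were expected to make the step strongly exothermic. The forecaster concluded that the transition state should come before the midpoint of bond cleavage. It thought that lactones of this bicyclic type should lose carbon dioxide on gentle heating, and it judged the barrier from that. The two breaking bonds were expected to stretch unequally. In the forecaster's view the C5-O11 bond should already be polarized toward oxygen. The forecaster pictured charge or radical character at C5 spreading into the furyl-substituted alkene as C5-O11 loosened. C10 was expected to receive a weaker stabilizing influence from the methyl-bearing alkene of C6 and C8. The carbon-oxygen bond should therefore be stretched further at the transition state than the carbon-carbon bond.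

The calculation locates the saddle point of this step, with a single imaginary frequency of 594i cm-1, and the path has a single stage. Both bonds of the bridge take part in that mode, and of the stretching of the two breaking bonds in the imaginary mode, C5-O11 makes up 53%. For the carbon-carbon bond of the bridge, the optimised structures show a C10-C9 distance of 1.55 Å at the reactant end of the path and a C10-C9 distance of 1.76 Å at the transition state. The forecast of 2.05 Å for C10-C9 is 0.29 Å longer than the calculated value. The carbon-oxygen bond of the bridge appears in the same structures with a C5-O11 distance of 1.46 Å at the reactant end of the path and a C5-O11 distance of 1.93 Å at the transition state. On this second distance, the forecast of 2.25 Å for C5-O11 is 0.32 Å longer than the calculated value.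

The bond orders are of Wiberg's kind, in the IAO basis and the charges are IAO charges, at B3LYP-D3(BJ)/def2-SVP. Within the bridge, the bond order of C10-C9 at the transition state, 0.64, is larger than that of C5-O11, 0.45. Inside the departing unit stands O11-C9 with a bond order of 1.41 at the transition state. The two ring bonds drawn double in the reactant appear as C8-C6 with a bond order of 1.67 and C2-C1 with a bond order of 1.59. Around C10 the optimised saddle point has C10-C8 with a bond order of 1.10 and C10-C2 with a bond order of 1.12. Around C5 it has C6-C5 with a bond order of 1.15 and C5-C1 with a bond order of 1.14. Progress along the path comes from the same bond orders: C10-C9 stands at 30% of its change in bond order, and C5-O11 stands at 50% of its change in bond order. On average the two breaking bonds stand at 40% of their change in bond order, with a synchronicity of 0.75 at the transition state. As for the position of the transition state, the blind forecast that the transition state would be early holds: the transition state is early.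

The energy of the step is the remaining question. The level is ωB97M-V/def2-TZVP//B3LYP-D3(BJ)/def2-SVP in the gas phase and the energies are given in electronic energy, unless something else is named; a barrier is counted from the reactant at its lowest located minimum. The overall step comes with a reaction energy in electronic energy between the separate, relaxed molecules of the two sides at ωB97M-V/def2-TZVP//B3LYP-D3(BJ)/def2-SVP in the gas phase that comes to -41.1 kcal/mol. As a test of the surroundings, going from the gas phase to the SMD (solvation model based on density) continuum model of acetonitrile at B3LYP-D3(BJ)/def2-SVP, in electronic energy, moves the barrier, counted from the reactant at its lowest located minimum, by 0.3 kcal/mol, which counts as about the same. With the saddle point and the minima on both sides kept as optimised at B3LYP-D3(BJ)/def2-SVP, the barrier in electronic energy above the reactant at its lowest located minimum in the gas phase comes to 16.9 kcal/mol at B3LYP-D3(BJ)/def2-SVP, 16.2 kcal/mol at B3LYP-D3(BJ)/6-31G(d), 15.4 kcal/mol at B3LYP-D3(BJ)/def2-TZVP, 19.6 kcal/mol at PBE0-D3(BJ)/def2-TZVP and 21.7 kcal/mol at ωB97M-V/def2-TZVP. The blind forecast of 24.0 kcal/mol for the barrier in electronic energy above the reactant at its lowest located minimum at ωB97M-V/def2-TZVP//B3LYP-D3(BJ)/def2-SVP in the gas phase lies 2.3 kcal/mol over the calculated value.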